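Let us put the two partners on the board: `C=CC[N:6]=[N+:1]=[N-:5]` and `C/[CH:7]=[CH:8]/[N+](=O)[O-]`. In the first molecule a chain of three nitrogens runs N6, N1, N5. N6 carries the allyl group, N1 sits in the middle, and N5 at the end of the chain carries no substituent. In the second molecule C7 and C8 share the double bond; C7 carries the methyl group and C8 carries the nitro group. The two ends of the nitrogen chain can close onto the two carbons, and a five-membered ring results. We have two ways to pair them.

One pairing is drawn here: `C=CC[N:6]=[N+:1]=[N-:5].C/[CH:7]=[CH:8]/[N+](=O)[O-]>>C=CC[N:6]1[N:1]=[N:5][C@@H:8]([N+](=O)[O-])[C@@H:7]1C`. Two bonds form on it, N6-C7 and N5-C8, and the nitro-bearing carbon ends up at the terminal nitrogen. The other pairing is `C=CC[N:6]=[N+:1]=[N-:5].C/[CH:7]=[CH:8]/[N+](=O)[O-]>>C=CC[N:6]1[N:1]=[N:5][C@@H:7](C)[C@@H:8]1[N+](=O)[O-]`. Its two new bonds are N6-C8 and N5-C7, with the nitro-bearing carbon at the substituted nitrogen. On both, the bond between C7 and C8 drops to a single bond, and so does the bond between N1 and N6.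

What should we look for, starting from these drawings? We have a blind forecast to hand. The forecaster reasoned that the filled orbital of the azide would donate into the empty orbital of the strongly electron-poor nitroalkene. The forecaster mistook N5 for the nucleophilic end, which in an azide is the substituted nitrogen, here N6. It expected the largest lobe of the empty orbital to sit on C7. On that mistaken view of the azide, matching those lobes should join N5 to C7 and N6 to C8. The forecaster reasoned that the N5 to C7 bond would lead and that negative charge would build on C8 beside the nitro group. On the same view, it argued that the other pairing would leave charge on the methyl-bearing carbon with no stabilization. The forecaster expected that the nitro-bearing carbon at substituted nitrogen path would have the lower barrier, and it guessed a definite size for the gap.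

We fix our terms here: unless the sentence names something else, read every energy as electronic energy at ωB97M-V/def2-TZVP on geometries from B3LYP-D3(BJ)/def2-SVP in the gas phase and every barrier as measured from the separated molecules. The blind forecast that the nitro-bearing carbon at substituted nitrogen path would have the lower barrier does not hold: the barrier in electronic energy above the separated molecules at ωB97M-V/def2-TZVP//B3LYP-D3(BJ)/def2-SVP in the gas phase on the nitro-bearing carbon at terminal nitrogen path, 15.7 kcal/mol, is lower than that on the nitro-bearing carbon at substituted nitrogen path, 19.1 kcal/mol. On the width of the separation, the blind forecast of 3.5 kcal/mol for the gap by which the nitro-bearing carbon at substituted nitrogen path would lie below the other, both barriers taken in electronic energy above the separated molecules at ωB97M-V/def2-TZVP//B3LYP-D3(BJ)/def2-SVP in the gas phase, came out 6.9 kcal/mol too large. Side by side on the board, the barrier in electronic energy above the separated molecules at ωB97M-V/def2-TZVP//B3LYP-D3(BJ)/def2-SVP in the gas phase of the nitro-bearing carbon at substituted nitrogen path lies 3.4 kcal/mol above that of the nitro-bearing carbon at terminal nitrogen path. The nitro-bearing carbon at terminal nitrogen path is favoured over the nitro-bearing carbon at substituted nitrogen path, of the paths computed.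

How does each saddle point look? Our yardstick for bonds goes up now: bond orders are Wiberg bond orders in the IAO basis, at B3LYP-D3(BJ)/def2-SVP. We take the nitro-bearing carbon at terminal nitrogen path to begin with. N6-C7 at the transition state of the nitro-bearing carbon at terminal nitrogen path, 2.04 Å, is shorter than N5-C8, 2.24 Å. On that scale, N6-C7 has covered 40% of the way to its product bond order at the transition state of the nitro-bearing carbon at terminal nitrogen path, and N5-C8 has covered 30% of the way to its product bond order.

Now we turn to the nitro-bearing carbon at substituted nitrogen path, with its other pairing of atoms. N5-C7 at the transition state of the nitro-bearing carbon at substituted nitrogen path, 2.05 Å, is shorter than N6-C8, 2.10 Å. Here N6-C8 has covered 33% of the way to its product bond order at the transition state of the nitro-bearing carbon at substituted nitrogen path, and N5-C7 has covered 42% of the way to its product bond order. Where do these saddle points stand between the two ends of each path? The transition state is early in both paths.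

That leaves the closed rings at the end of each path. The reaction energy in electronic energy between the separate, relaxed molecules of the two sides at ωB97M-V/def2-TZVP//B3LYP-D3(BJ)/def2-SVP in the gas phase on the nitro-bearing carbon at substituted nitrogen path, -33.5 kcal/mol, is lower than that on the nitro-bearing carbon at terminal nitrogen path, -29.6 kcal/mol. One entry remains for the board. The barrier in electronic energy above the separated molecules at B3LYP-D3(BJ)/def2-SVP in the gas phase on the nitro-bearing carbon at substituted nitrogen path, 11.5 kcal/mol, is higher than that on the nitro-bearing carbon at terminal nitrogen path, 8.7 kcal/mol.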